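Take the bonds to be made and broken in `C1CC[CH:3]=[N+:2]([O-:1])C1.C[C:8]#[C:6]CO>>C[C:8]1=[C:6](CO)[C@H:3]2CCCC[N:2]2[O:1]1`. The step drawn here, read from left to right, is a 1,3-dipolar cycloaddition of a nitrone to an alkyne. Two bonds form, C3-C6 and O1-C8. No bond is drawn as breaking. The nitrone `[O-:1][N+:2]1=[CH:3]CCCC1` has a six-membered ring of five carbons and N2. C3 is the ring carbon double-bonded to N2 and carries one hydrogen, while the other four ring carbons are methylene groups. N2 bears a formal positive charge, and O1, attached to it, bears a formal negative charge. The alkyne `C[C:8]#[C:6]CO` has two different ends: C6, the partner of C3, bears a hydroxymethyl group, and C8, the partner of O1, bears a methyl group. In the product `C[C:8]1=[C:6](CO)[C@H:3]2CCCC[N:2]2[O:1]1`, C3-N2 drops to a single bond, C6-C8 drops to a double bond, and both formal charges are gone. The new ring of O1, N2, C3, C6 and C8 shares C3-N2 with the six-membered ring of the nitrone. C3, with its one hydrogen, is a stereocentre in the product, drawn with a defined configuration. All barriers rest on electronic energies from B3LYP-D3(BJ)/def2-SVP; the zero of every barrier is the separated molecules; every structure stays as optimised in the gas phase; a solvent model changes the energy alone. For this step a barrier of 6.3 kcal/mol in the gas phase stands beside one of 11.8 kcal/mol in a conductor-like polarizable continuum model of acetonitrile, and the shift is +5.5 kcal/mol. Looking at all 473 counted steps of this class, the barrier shifts by a median of +3.8 kcal/mol, in eight of ten steps by +2.3 kcal/mol to +5.1 kcal/mol; this step belongs to those counted and lies above that span. As for a further step of this class, the estimate of the barrier in the conductor-like model of acetonitrile is the value in the gas phase plus 3.8 kcal/mol; the margin on that is 1.5 kcal/mol (so far does the span reach from its median); that margin is on the change of medium alone. Worked through for this step, 6.3 kcal/mol plus 3.8 kcal/mol equals 10.1 kcal/mol; the barrier computed in the conductor-like model of acetonitrile is 11.8 kcal/mol, a distance of 1.7 kcal/mol, outside the margin; the barrier in the gas phase, left as it is, lies 5.5 kcal/mol from the value computed in the conductor-like model of acetonitrile.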